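`COc1cccc(CC[S@@H+:8][SiH2-:5])c1>>COc1cccc(CC[S:8][SiH3:5])c1`

`FC(F)(F)CC[S@H+:8][SiH2-:5]>>FC(F)(F)CC[S:8][SiH3:5]`

The two reactions shown share their class: either one, taken from left to right as drawn, is a shift of a hydrogen from sulfur to silicon in the Lewis adduct of a silylene with a single thiol molecule, the second half of the insertion into the S-H bond, computed in the gas phase.

Both reactions share one reacting unit: a two-carbon chain ending in sulfur S8, which bears silicon Si5 and hydrogen H8. On the left-hand side of each, in the 3-methoxyphenyl member and the trifluoromethyl member alike, S8 has three bonds, to a methylene carbon, to Si5 and to H8, and carries a formal positive charge; Si5 has three bonds, to S8 and to two hydrogen atoms, and carries a formal negative charge. The right-hand side is a molecule with no formal charges: S8 has two bonds, to the methylene carbon and to Si5, and Si5 has four, three of them to hydrogen atoms. The Si5-H8 bond is new on the right-hand side, and the S8-H8 bond is gone. The one group that is changed stands at the other end of the chain: a benzene ring with a methoxy group meta to the chain in the 3-methoxyphenyl member, a trifluoromethyl group in the trifluoromethyl member. On both sides of each reaction, two methylene carbons lie between this group and S8.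

Neither kind of energy has structures of its own: structures and harmonic frequencies are those of B3LYP-D3(BJ)/def2-SVP; either member's reaction energy is a difference between the reactant and the product, each at its lowest located minimum: right-hand side less left-hand side; a difference of 1.0 kcal/mol or less is too close to call; above that, the lower reaction energy is the more negative or less positive one; what is compared throughout is the reaction energy at B3LYP-D3(BJ)/def2-SVP in the gas phase; in the free energies the temperature is 298.15 K and each molecule is an ideal gas at 1 atm. In electronic energy, -43.9 kcal/mol is computed as the reaction energy of the 3-methoxyphenyl member, -43.8 kcal/mol as that of the trifluoromethyl member: a difference of 0.1 kcal/mol, too close to call. In free energy the reaction energy of the 3-methoxyphenyl member is -41.4 kcal/mol and that of the trifluoromethyl member -43.1 kcal/mol; the two differ by 1.7 kcal/mol, with the trifluoromethyl member the lower. The difference, the trifluoromethyl member's reaction energy less the 3-methoxyphenyl member's, is itself a reaction energy: that of a formal exchange, the trifluoromethyl member's reaction run forwards and the 3-methoxyphenyl member's run backwards. As the kind of energy changes, the 3-methoxyphenyl member's reaction energy shifts by +2.5 kcal/mol, the trifluoromethyl member's by +0.7 kcal/mol: the difference goes from +0.1 kcal/mol to -1.7 kcal/mol, a change of 1.8 kcal/mol. In this class, where 123 pairs of 117 reactions are counted, signs aside, the median is 1.2 kcal/mol for a reaction energy's shift and 0.6 kcal/mol for a difference's change, and 1.3 kcal/mol bounds the change in eight pairs out of ten; 60 pairs can be ranked in electronic energy, and in free energy the ranking is unchanged in 30, reversed in none and lost, as too close, in 30; this pair is one of the pairs counted for the class. For a pair of the class that was not counted, the difference in electronic energy serves as the estimate in free energy, to within 1.3 kcal/mol eight times out of ten; the lower member stays the lower in 30 of 60 pairs that can be ranked; single reaction energies are shifted at least twice as much, 1.2 kcal/mol against 0.6 kcal/mol in the median; the counts compare one setting with the other and give no verdict on the harmonic treatment. For this pair the rule is off by 1.8 kcal/mol, a miss outside the 1.3 kcal/mol that covers eight pairs in ten; the call is too close in electronic energy; in free energy the lower reaction energy belongs to the trifluoromethyl member.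

How often such an estimate holds was counted on some computed cases of the class; for further cases it may hold less often.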